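`[CH2:4]=[NH+:8][CH2-:1].FC[C:2]#[CH:9]`

Start with the ring of five atoms in which the bonds change: C1, N8, C4, C9 and C2. Here is the step as drawn, labels and all: `[CH2:4]=[NH+:8][CH2-:1].FC[C:2]#[CH:9]>>FC[C:2]1=[CH:9][CH2:4][NH:8][CH2:1]1`. The step drawn here, read from left to right, is a 1,3-dipolar cycloaddition of an azomethine ylide to an alkyne.

Take the left-hand partner atom by atom. You have three heavy atoms in a row: C4, N8 and C1. C4 is a methylene end, joined to N8 by a double bond. N8 carries the positive formal charge and one hydrogen. C1 is the other methylene end, with the negative formal charge. Now the right-hand partner. C2 and C9 share a triple bond, C9 bears one hydrogen, and C2 bears the fluoromethyl group.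

Next, read the right-hand side of the drawing. Two bonds form: C4-C9 is one new bond, and C1-C2 is the other. C4 and C1, the two methylene ends, take up these bonds on the one partner, and C9 and C2 on the other. C4-N8 drops to a single bond. C9-C2 stands as a double bond in the drawn ring, with the fluoromethyl group still on C2. Walk round that ring and you pass C1, C2, C9, C4 and N8, then return to C1. The drawn product is a neutral five-membered ring with one nitrogen atom in it, and N8 keeps its hydrogen.

Two conventions for what comes next. The bond orders are of Wiberg's kind, in the IAO basis. Unless something else is named, barriers are counted from the complex of the two partners and given in electronic energy, in the gas phase, at B3LYP-D3(BJ)/def2-SVP.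

Now go to the path, and watch the pairs C4 and C9, C1 and C2. The point at 1% of the stretch of the path in which the bonds change has an electronic energy at B3LYP-D3(BJ)/def2-SVP in the gas phase of 0.7 kcal/mol above the complex of the two partners, with 2.74 Å for C4-C9 (bond order 0.10), 2.78 Å for C1-C2 (0.08).

Where does the transition state lie? The transition state comes at 19% of the stretch of the path in which the bonds change. And how high does it stand? The calculation has a barrier that comes to 1.4 kcal/mol above the complex of the two partners, in electronic energy at B3LYP-D3(BJ)/def2-SVP in the gas phase. Next to it stands a barrier that comes to 1.9 kcal/mol above the complex of the two partners, in electronic energy at ωB97M-V/def2-TZVP//B3LYP-D3(BJ)/def2-SVP in the gas phase.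

How far have the bonds come at that point? Judged by how far the bond changes have come at the transition state, 14% on average (under 40% early, over 60% late), the transition state is early; the per cent of the stretch says where it lies on the way, which is another measure. The path runs in one stage.

Turn again to C4-C9 and C1-C2. The point at 25% of the stretch of the path in which the bonds change has an electronic energy at B3LYP-D3(BJ)/def2-SVP in the gas phase of 1.2 kcal/mol above the complex of the two partners, with 2.44 Å for C4-C9 (bond order 0.25), 2.53 Å for C1-C2 (0.21). At 25% of that stretch the path is not yet at its end: the energy there lies 81.6 kcal/mol above the minimum at the product end of the path. The step as a whole has a -80.4 kcal/mol reaction energy between the minima at the two ends of the path, in electronic energy at B3LYP-D3(BJ)/def2-SVP in the gas phase.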